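A: Begin with what the forecaster could see. It had the two drawn structures, the reactant `C/[CH:8]=[CH:9]/[CH2:7][O:4]/[CH:5]=[CH:6]/c1ccoc1` and the product `C[C@@H:8]([CH:9]=[CH2:7])[C@H:6](c1ccoc1)[CH:5]=[O:4]`, the bonds that change, and the boat shape of the ring of six reacting atoms. It had no energy, no length and no bond order from any calculation.

B: And what can anyone read from the drawing?

A: O4 joins the C5 and C6 double bond to the methylene carbon C7. C7 is attached to the C9 and C8 double bond. C8 carries a methyl group and C6 carries the furyl ring. O4-C7 breaks. C6-C8 forms. The product is an aldehyde with a terminal vinyl group, and C6 and C8 are its stereocentres.

B: How did the barrier estimate come about?

A: The forecaster reasoned that the furyl ring on C6 would spread out whatever radical or charge character gathers there. That should bring the barrier down somewhat. It reasoned that the methyl group on C8 would help a little in the same way. Against that, the boat was expected to cost something through eclipsing and a flagpole contact. The forecaster assumed an extended conjugated reactant minimum, so folding it up would be counted in the barrier too.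

B: And the geometry?

A: The forecaster thought that the oxygen lone pairs would loosen O4-C7, and that the furyl ring would put off the need for a short C6-C8 contact. Cleavage was expected to run somewhat further than bond making. Both bonds were pictured by the forecaster as roughly midway, so the transition state should be central.

B: Then the geometry of the saddle point. Where does the breaking bond stand?

A: The path starts with an O4-C7 distance of 1.42 Å at the reactant end of the path, and the optimised saddle point has an O4-C7 distance of 2.11 Å at the transition state. On that length, the forecast of 1.95 Å for O4-C7 is 0.16 Å shorter than the calculated value.

B: And the new carbon-carbon contact?

A: There the structure shows a C6-C8 distance of 2.55 Å, on the way to a C6-C8 distance of 1.55 Å at the product end of the path. The blind forecast of 2.25 Å for C6-C8 at the transition state is 0.30 Å shorter than the calculated value.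

B: Lengths are one measure. How far have the bonds come electronically?

A: A word on definitions: the charges are IAO charges and the bond orders are of Wiberg's kind, in the IAO basis, at B3LYP-D3(BJ)/def2-SVP. In those terms O4-C7 has covered 69% of the way to its product bond order at the transition state, while C6-C8 has covered 24% of the way to its product bond order.

B: What about the four bonds that only change their order?

A: The skeleton has a C5-O4 bond order of 1.49, a C7-C9 bond order of 1.47 and a C6-C5 bond order of 1.40. The fourth shows a C9-C8 bond order of 1.48.

B: Does oxygen pick up charge?

A: The analysis puts -0.32 e on O4 at the reactant end of the path and -0.44 e on O4 at the transition state.

B: Now the place of the saddle point on the path.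

A: On average the two forming and breaking bonds stand at 46% of their change in bond order. Concerning its position, the blind forecast that the transition state would be central holds: this is a central transition state.

B: That leaves the energies. What is the convention?

A: Throughout, energies are given in electronic energy at ωB97M-V/def2-TZVP//B3LYP-D3(BJ)/def2-SVP in the gas phase, unless something else is named, and a barrier is counted from the reactant at its lowest located minimum. The product side comes out with a -13.6 kcal/mol reaction energy in electronic energy between the separate, relaxed molecules of the two sides at ωB97M-V/def2-TZVP//B3LYP-D3(BJ)/def2-SVP in the gas phase.

B: And the height of the boat saddle point?

A: The calculation finds a barrier of 34.6 kcal/mol in electronic energy above the reactant at its lowest located minimum at ωB97M-V/def2-TZVP//B3LYP-D3(BJ)/def2-SVP in the gas phase. As for the height, the blind forecast of 31.5 kcal/mol for the barrier in electronic energy above the reactant at its lowest located minimum at ωB97M-V/def2-TZVP//B3LYP-D3(BJ)/def2-SVP in the gas phase lies 3.1 kcal/mol under the calculated value.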